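Which bonds have to be made and broken? Read them off the labels: `C[N+:8](C)([O-:4])[CH2:7][C:1]#[C:5]c1cccnc1>>C[N:8](C)[O:4][C:5](c1cccnc1)=[C:1]=[CH2:7]`.

The step drawn here, read from left to right, is a [2,3] shift of propargylamine N-oxides to O-allenyl hydroxylamines.

C5-O4 forms and C7-N8 breaks. What surrounds those atoms in the reactant? N8 carries a formal positive charge and has four single bonds: to two methyl groups, to O4 and to the methylene carbon C7. O4 carries a formal negative charge, and N8 is its one partner. C7 is joined to C1, and a triple bond joins C1 to C5. C5 bears a pyridine ring, attached through a ring carbon that has one further carbon between it and the ring nitrogen. And what do you find in the product? Neither formal charge remains. O4 links N8 to C5. C1-C7 rises to a double bond, and C5-C1 is drawn as a double bond. You see C1 standing between two double bonds, with C7 as a methylene end.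

The barriers told here are electronic energies, all at B3LYP-D3(BJ)/def2-SVP; barriers are heights above the reactant at its lowest located minimum; nothing was optimised in a solvent model: the gas-phase geometries are kept, and the energy in such a model is computed on them as they are.

In the gas phase this step's barrier is 12.0 kcal/mol; in a conductor-like polarizable continuum model of toluene it is 14.6 kcal/mol, and the shift is +2.6 kcal/mol.

With 36 steps of this class counted, the median of the shifts is +1.6 kcal/mol, and +1.1 kcal/mol to +2.5 kcal/mol is the span of eight in ten; this step belongs to those counted and lies above that span.

If a further step of this class is in question, the barrier in the conductor-like model of toluene is estimated as the one in the gas phase plus 1.6 kcal/mol; the margin that goes with the estimate is 0.9 kcal/mol, the span's greatest distance from the median; the margin is as wide as the shift scatters in the class and says nothing of a model's accuracy; at 0.9 kcal/mol the margin is over half of the median's 1.6 kcal/mol: the rule says which way the barrier shifts rather than how far.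

With this step's own numbers the rule reads 12.0 kcal/mol plus 1.6 kcal/mol, or 13.6 kcal/mol, beside 14.6 kcal/mol computed in the conductor-like model of toluene, a distance of 1.0 kcal/mol, outside the margin; without the 1.6 kcal/mol of the rule the gap is 2.6 kcal/mol. B3LYP-D3(BJ)/def2-SVP puts this step's gas-phase barrier too low: on the same geometries ωB97M-V/def2-TZVP gives 21.8 kcal/mol.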